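In `O=[S@:7](c1ccccn1)[O:9][CH2:3][C:6]#[CH:4]>>O=[S:7](c1ccccn1)([CH:4]=[C:6]=[CH2:3])=[O:9]`, the bond to be made is C4-S7 and the bond to be broken is C3-O9. As drawn, from left to right, this step is a [2,3] rearrangement of a propargyl sulfinate to an allenyl sulfone.

What does the reactant hold at its reacting atoms? S7 is a stereocentre as drawn, and it bears a terminal oxygen, O9 and a pyridine ring bound through the ring carbon next to nitrogen. O9 links S7 to C3, a methylene carbon. C3 is bound to C6, and C6 is joined by a triple bond to C4, the terminal carbon, which carries one hydrogen.

How do the two ends of the new bond stand to each other? S7 and C4 are the two ends of the chain S7, O9, C3, C6, C4. At the saddle point these reacting atoms form a ring of five atoms.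

What is new in the product? The new bond C4-S7 ties the chain to sulfur through C4, and O9 now stands on S7 alone. O9-S7 rises to a double bond and C6-C3 rises to a double bond, while C4-C6 drops to a double bond. S7 now bears two terminal oxygens, and C4, C6 and C3 make up an allene with a methylene end at C3.

Geometries from B3LYP-D3(BJ)/def2-SVP; on them electronic energies in the gas phase, barriers from the reactant at its lowest located minimum. 33.2 kcal/mol at M06-2X/def2-TZVP, 30.4 kcal/mol at ωB97M-V/def2-TZVP: this step's barrier moves by -2.8 kcal/mol between the two. The moves of 85 steps computed alike in its class have the median -2.7 kcal/mol; eight of ten are found in the span from -3.8 kcal/mol to -1.9 kcal/mol: this step lies inside that span. Take what M06-2X/def2-TZVP gives for the barrier of a next step computed alike, add the class's median, and the result estimates the ωB97M-V/def2-TZVP barrier within an allowance of 1.1 kcal/mol: eight of ten or more of the steps counted came within the allowance. The bare distance between this step's two barriers is 2.8 kcal/mol; after the median is added the sum, 30.5 kcal/mol, stands 0.1 kcal/mol away, within the allowance. This step is itself among the 85 steps counted.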